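What strikes the eye at once in `FC(F)[C:2]([O:3][CH2:1][CH:8]=[CH2:6])=[S:7]>>FC(F)[C:2](=[O:3])[S:7][CH2:6][CH:8]=[CH2:1]` is the exchange of a carbon-sulfur double bond on the left for a carbon-oxygen double bond on the right. As drawn, from left to right, this step is a concerted [3,3] rearrangement of an O-allylic thiono compound to the S-allylic thiolo compound. On the left, O3 carries the allyl group through C1, while C2 bears the difluoromethyl group, O3 and the doubly bonded sulfur S7. The O3-C1 bond breaks, and the S7-C6 bond forms at the terminal carbon of the allyl group. C8-C6 drops to a single bond and C1-C8 rises to a double bond. C2-O3 rises to a double bond and S7-C2 drops to a single bond. At the transition state the reacting atoms S7, C2, O3, C1, C8 and C6 form a ring of six atoms, and these lie roughly as in the boat form of cyclohexane.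

The forecaster reasoned that a carbon-oxygen double bond was much stronger than a carbon-sulfur double bond. It reasoned that trading a carbon-oxygen single bond for a carbon-sulfur single bond would cost less than that gain. The forecaster concluded that so strongly favourable a step should have an early transition state that resembled the reactant. The breaking O3-C1 bond should then be only moderately stretched, and the forming S7-C6 bond should still be long. The forecaster argued that large, polarizable sulfur would keep its contact to C6 well outside the final bond length. The boat arrangement should bring the two ends together in an eclipsed manner, and it should keep both partial bonds somewhat looser than a chair would. The forecaster expected the boat form to add to the barrier relative to the chair. It thought that the difluoromethyl group on C2 would help the barrier somewhat by polarizing the carbon-sulfur double bond, but it judged that the boat penalty would weigh more. The forecaster inferred a definite barrier and a definite length for each of the two bonds, and it expected an early transition state.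

The calculation takes up these questions in turn. As to the energies, unless something else is named, an energy here is a free energy (harmonic, 1 M) at ωB97M-V/def2-TZVP on geometries from B3LYP-D3(BJ)/def2-SVP in the gas phase, and a barrier is counted from the reactant at its lowest located minimum. For the step as a whole, the calculation finds a -12.7 kcal/mol reaction energy in free energy (harmonic, 1 M) between the separate, relaxed molecules of the two sides at ωB97M-V/def2-TZVP//B3LYP-D3(BJ)/def2-SVP in the gas phase. To reach the product, the molecule must cross a barrier of 30.7 kcal/mol in free energy (harmonic, 1 M) above the reactant at its lowest located minimum at ωB97M-V/def2-TZVP//B3LYP-D3(BJ)/def2-SVP in the gas phase. The blind forecast of 31.0 kcal/mol for the barrier in free energy (harmonic, 1 M) above the reactant at its lowest located minimum at ωB97M-V/def2-TZVP//B3LYP-D3(BJ)/def2-SVP in the gas phase was 0.3 kcal/mol too high, which counts as a hit.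

The saddle point is a true one, with a single imaginary frequency of 382i cm-1. Next come the two bonds that change as drawn. The breaking bond opens with O3-C1 measuring 1.45 Å at the reactant end of the path and passes through O3-C1 measuring 1.93 Å at the transition state. The forecast of 2.05 Å for O3-C1 was 0.12 Å too long, which counts as a hit. The forming bond ends with S7-C6 measuring 1.84 Å at the product end of the path, and the path passes through S7-C6 measuring 2.58 Å at the transition state. The forecast of 2.70 Å for S7-C6 was 0.12 Å too long, which counts as a hit.

How far has each bond come at the saddle point? For this question, by bond order is meant the Wiberg bond order in the IAO basis, by charge the IAO charge, at B3LYP-D3(BJ)/def2-SVP. The two bonds of the allyl shift carry a bond order of 0.30 for S7-C6 at the transition state and a bond order of 0.40 for O3-C1. Around the ring the calculation has a bond order of 1.49 for C2-O3 and a bond order of 1.43 for S7-C2, and in the allyl unit a bond order of 1.36 for C1-C8 and a bond order of 1.55 for C8-C6. S7-C6 stands at 31% of its change in bond order, and O3-C1 stands at 55% of its change in bond order. On average the two forming and breaking bonds stand at 43% of their change in bond order, and the structure has a synchronicity of 0.72 at the transition state. The blind forecast that the transition state would be early does not hold: this is a central transition state.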